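Study notes, one step to keep: `CC[n:2]1[n:9][c:5](-c2cccc(C(F)(F)F)c2)[o:3][c:4]1=O>>CC[N-:2][N+:9]#[C:5]c1cccc(C(F)(F)F)c1.O=[C:4]=[O:3]`.

The forecaster thought of carbon dioxide straight away and judged it an exceptionally stable leaving unit. It reasoned that this fragment would be the main driving force of the step. As drawn, from left to right, this step is a loss of carbon dioxide from a 1,3,4-oxadiazol-2(3H)-one to a nitrile imine.

Reading the drawing: the ring has five atoms, in the order N2, N9, C5, O3, C4. The ethyl group stands on N2, the aryl group with its trifluoromethyl group stands on C5, and C4 carries the exocyclic oxygen. Two ring bonds break, C5-O3 and N2-C4. C4-O3 rises to a double bond, and those atoms leave as carbon dioxide. The chain N2-N9-C5 stays behind, and C5-N9 rises to a triple bond, with the negative formal charge on N2 and the positive one on N9.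

The forecaster judged the other fragment, the nitrile imine, to be a high-energy dipole. It reasoned that the products would lie far uphill in enthalpy, and it concluded that the transition state should resemble them. Both ring bonds should be stretched well beyond their normal lengths. The forecaster expected C5-O3 to be the longer of the two. It reasoned that breaking this bond first would let the carbonyl group start toward the linear geometry of carbon dioxide, and that N2-C4 would follow. The forecaster expected the aryl group on C5 to lower the barrier somewhat by conjugating with the forming triple bond. The forecaster concluded that the saddle point would be late, and it put a figure on each ring bond and on the barrier.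

Now the calculation, geometry to begin with. The optimised ring has a C5-O3 distance of 1.36 Å at the reactant end of the path and an N2-C4 distance of 1.38 Å. The saddle point has a single imaginary frequency of 216i cm-1. Of the stretching of the two breaking bonds in the imaginary mode, C5-O3 makes up 71%. The saddle structure has a C5-O3 distance of 2.47 Å at the transition state. The forecast of 2.05 Å for C5-O3 is 0.42 Å shorter than the calculated value. On the nitrogen side of the ring, the same structure has an N2-C4 distance of 1.67 Å. The forecast of 1.85 Å for N2-C4 is 0.18 Å longer than the calculated value.

Next, the bonding. Bond orders are Wiberg bond orders in the IAO basis and charges are IAO charges, at B3LYP-D3(BJ)/def2-SVP. The two breaking bonds carry a bond order of 0.12 for C5-O3 at the transition state and a bond order of 0.61 for N2-C4. Inside the two fragments taking shape, the saddle structure has a bond order of 2.22 for C5-N9, a bond order of 1.58 for C4-O3 and a bond order of 1.27 for N9-N2. O3 carries a charge of -0.31 e on O3 at the reactant end of the path and a charge of -0.53 e on O3 at the transition state. N2 carries a charge of -0.06 e on N2 at the reactant end of the path and a charge of -0.13 e on N2 at the transition state.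

How far along are the two breaking bonds? C5-O3 has made 89% of its change in bond order, and N2-C4 has made 47% of its change in bond order. On average the two breaking bonds stand at 68% of their change in bond order. On the position of the saddle point along the path, the blind forecast that the transition state would be late holds: the saddle point is late.

Energies come last. What follows is free energy (harmonic, 1 atm) at ωB97M-V/def2-TZVP on geometries from B3LYP-D3(BJ)/def2-SVP in the gas phase wherever nothing else is named, with each barrier counted from the minimum at the reactant end of the path. For the whole step the calculation has a 41.7 kcal/mol reaction energy in free energy (harmonic, 1 atm) between the minima at the two ends of the path at ωB97M-V/def2-TZVP//B3LYP-D3(BJ)/def2-SVP in the gas phase. For the climb itself, keeping the structures of the saddle point and of the minima on both sides as B3LYP-D3(BJ)/def2-SVP gave them, the barrier in free energy (harmonic, 1 atm) above the minimum at the reactant end of the path in the gas phase is 50.3 kcal/mol at B3LYP-D3(BJ)/def2-SVP, 54.9 kcal/mol at PBE0-D3(BJ)/def2-TZVP, 54.1 kcal/mol at ωB97X-D/6-311+G(d,p), 55.3 kcal/mol at ωB97X-D/def2-TZVP and 56.5 kcal/mol at ωB97M-V/def2-TZVP. The blind forecast of 37.0 kcal/mol for the barrier in free energy (harmonic, 1 atm) above the minimum at the reactant end of the path at ωB97M-V/def2-TZVP//B3LYP-D3(BJ)/def2-SVP in the gas phase lies 19.5 kcal/mol under the calculated value.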